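`CO[C:1](C)=[C:2]=O.C1C[CH:5]=[CH:8]1`

In the ketene of this case a methoxy group and a methyl group sit on C1, and C2 carries its oxygen and nothing else; the partner is cyclobutene, whose alkene carbons C5 and C8 each bear one hydrogen and one methylene neighbour. The reaction as drawn is `CO[C:1](C)=[C:2]=O.C1C[CH:5]=[CH:8]1>>CO[C@:1]1(C)[C:2](=O)[C@H:8]2CC[C@@H:5]12`.

Reading the two sides against each other settles the connectivity. The left side holds two separate neutral molecules, and the right side holds one neutral molecule that contains every atom of both. That product is a bicyclic ketone of two four-membered rings that share C5 and C8. One ring is the carbon skeleton of the cyclobutene, with C5, C8 and the two methylene carbons. The other ring is new and runs through C1, C2, C8 and C5.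

Two bonds form and none breaks: C1-C5 is a new bond and C2-C8 is a new bond. C1-C2 drops to a single bond, and C8-C5 drops to a single bond. Apart from their labels, C5 and C8 are equivalent in the cyclobutene, so the constitution of the product is the same whichever of them meets C1.

The double bond to oxygen is drawn in the ketene and again in the ketone, and the methoxy and methyl groups stay on C1. C1 has three neighbours on the left and four on the right; C2 has two and then three; C5 and C8 each have three and then four. Three of these atoms, C1, C5 and C8, are drawn as stereocentres in the product, and C2 is the ring carbonyl carbon between C1 and C8. As drawn, the two sides show which bonds change and leave the path between them undrawn.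

Each number in a solvent rests on single points at the gas-phase geometries, in electronic energy at B3LYP-D3(BJ)/def2-SVP, and is set against the gas phase; the barrier is counted from the complex of the two partners; up to 0.5 kcal/mol counts as about the same. The calculation finds a barrier of 9.2 kcal/mol in the gas phase. In the conductor-like model acetonitrile lowers the barrier by 3.2 kcal/mol and toluene lowers it by 1.7 kcal/mol. In SMD acetonitrile lowers the barrier by 3.0 kcal/mol and toluene lowers it by 1.6 kcal/mol. The conductor-like model and SMD lie within 0.5 kcal/mol of each other in the barrier, for each solvent. Charges are IAO charges. The labelled atoms are C1 and C2 of the ketene and C5 and C8 of the cyclobutene: C1-C5 is a new bond, C2-C8 is a new bond, C1-C2 drops to a single bond and C8-C5 drops to a single bond. The labelled atoms bear 0.18 e less charge, whatever its sign, at the transition state than at the reactant end of the path. Take the 7,221 steps computed alike whose labelled atoms bear over 0.10 e less charge, signs aside, at the transition state: in every 100 of them acetonitrile in the conductor-like model lowers the barrier in 31, leaves it about the same in 37 and raises it in 32; this step is among the 31 with the lower barrier; in SMD acetonitrile lowers this step's barrier.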